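In the drawn reaction `CC(C)(c1ccccc1F)[C:5]#[CH:4].C[S:8][OH:7]>>CC(C)(c1ccccc1F)/[CH:5]=[CH:4]/[S@@:8](C)=[O:7]`, the alkyne is terminal. Its end carbon C4 carries one hydrogen, and its inner carbon C5 is joined to a quaternary carbon that holds two methyl groups and a phenyl ring with fluorine at the ortho position. The partner is a sulfenic acid: the sulfur S8 carries a methyl group and the oxygen O7, and O7 carries the hydrogen H7. The step drawn here, read from left to right, is a syn addition of a sulfenic acid to an alkyne over five centres, giving the vinyl sulfoxide.

The five centres are C5, C4, S8, O7 and H7. Two bonds form and one breaks. On the acid, O7-H7 breaks. On the alkyne, C5-H7 forms at the inner carbon, and C4-S8 forms at the end carbon. H7 and S8 come from one molecule and add to neighbouring carbons, with the hydrogen on the carbon next to the quaternary centre and the sulfur on the terminal carbon. The C5-C4 triple bond becomes a double bond.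

The product `C[S@@:8](=[O:7])/[CH:4]=[CH:5]/C(C)(C)c1ccccc1F` is a vinyl sulfoxide whose new double bond has the sulfur and the quaternary carbon trans to each other as drawn. O7 is now the doubly bonded oxygen of the sulfoxide, and S8 bears that oxygen, its methyl group and C4. S8 is a stereocentre, drawn here in one configuration.

The class here is one where two molecules meet at the saddle point; the barriers stand above the separated molecules, and B3LYP-D3(BJ)/def2-SVP, gas phase, supplied energies, geometries and harmonic frequencies. At absolute zero the vibrations still hold energy, the zero-point energy; its change up to the saddle point corrects the electronic barrier. With zero-point energy the barrier of this step reads 7.1 kcal/mol, in electronic energy 8.5 kcal/mol: they differ by the correction, -1.4 kcal/mol. With 338 of the class's steps counted the median correction is -1.3 kcal/mol; four in five range from -1.6 kcal/mol to -0.7 kcal/mol; the step told here lies inside that range. With only the electronic barrier of a further step in hand: take off 1.3 kcal/mol, keep 0.6 kcal/mol as margin; at least four of five counted steps lay inside. On this step the rule predicts 7.2 kcal/mol, the calculation finds 7.1 kcal/mol, 0.1 kcal/mol away, inside the margin.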